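How high is the barrier between this aryl radical and its ring-closed product?

The step is drawn as `c1c(Cc2c(cccc2)Cl)c(O)c(OC[CH:2]=[CH2:4])[c:6]c1-c1oc2cc(O)cc(c2c(=O)c1)O>>Oc1c(cc([c:6]2[C@@H:2](COc12)[CH2:4])-c1oc2cc(cc(c2c(=O)c1)O)O)Cc1ccccc1Cl`. The change drawn is an attack of an aryl radical on an allyl group that makes a five-membered ring.

Which bonds have to change? On the left, C6 is the aryl ring carbon with the unpaired electron. The ring carbon next to it carries an oxygen, and from this oxygen the chain runs through a methylene group to C2, which is double-bonded to C4. The new bond is C2-C6, and C4-C2 drops to a single bond. The new ring runs through C6, C2, the methylene carbon, the oxygen and the aryl carbon that bears this oxygen. In the product, C4 is a methylene end joined to C2, and it bears the unpaired electron.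

Which groups stand near the reacting atoms? The other neighbour of C6 carries the fused bicyclic ketone group. A hydroxyl group sits on the aryl carbon on the far side of the oxygen-bearing carbon, and the chlorobenzyl group sits next to that hydroxyl group.

How far apart stand C2 and C6 in the transition structure, and how long is C4-C2 in each structure? The optimised reactant has C4-C2 of length 1.32 Å at the reactant end. Next comes a C2-C6 distance of 2.29 Å in the transition structure, beside C4-C2 at 1.35 Å in the transition state. The ring-closed structure has C2-C6 at 1.53 Å at the product end of the path, beside C4-C2 of length 1.48 Å at the product end.

How high, then, is the barrier? For the energies, the zero is the path's first minimum, in gas-phase free energy (1 atm, 298 K, low modes after Grimme). Both geometries and energies stem from OrbMol v2 (a neural network potential). In the calculation, the aryl radical faces a 3.4 kcal/mol barrier. One initial conformer stands behind the barrier.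

Where does the step finish? The ring-closed radical comes with a reaction energy that comes to -30.1 kcal/mol from the first minimum to the last. The potential was fitted to ωB97M-V/def2-TZVPD.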